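Student: What is bonded to what on each side of this step, and what sits at the reacting atoms?

Tutor: In the reaction as drawn, `C[S@:1](=O)[O:7][CH2:3][C:5](CC#N)=[CH2:2]>>C[S:1](=O)([CH2:2][C:5](CC#N)=[CH2:3])=[O:7]`, sulfur S1 carries a methyl group and an oxo oxygen beside O7, and C5 carries a cyanomethyl group. The step drawn here, read from left to right, is a [2,3] rearrangement of an allyl sulfinate to an allyl sulfone. On the left stands the sulfinate. Its S1 is bonded to three atoms, the methyl carbon, the oxo oxygen and O7, and it is drawn as a stereocentre. O7 links S1 to the methylene carbon C3, and C3 is bonded to C5. C5 has a double bond to the terminal methylene carbon C2. On the right stands the sulfone. Its S1 is bonded to the methyl carbon, to two oxygens and to C2, and it is drawn with no stereocentre. C2 is a methylene carbon between S1 and C5, and C3 is the terminal methylene carbon on C5. One bond is new, C2-S1, and C3-O7 is lost. In the carbon frame, C2-C5 drops to a single bond and C5-C3 rises to a double bond. O7-S1 rises to a double bond, and O7 is one of the two oxo oxygens of the sulfone.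

Both levels are run on one set of geometries, from B3LYP-D3(BJ)/def2-SVP; each reaction energy is taken between the reactant and the product, each at its lowest located minimum; all energies are electronic energies in the gas phase. This step's reaction energy is -8.5 kcal/mol at M06-2X/def2-TZVP and -10.6 kcal/mol at ωB97M-V/def2-TZVP: the reaction energy shifts by -2.1 kcal/mol. Within the class, over 98 counted steps, the median shift is -2.1 kcal/mol, with eight of ten between -2.4 kcal/mol and -1.8 kcal/mol; among those counted, this step lies inside that span. With a further step of this class in hand, the class's rule gives that step's reaction energy at ωB97M-V/def2-TZVP as the one at M06-2X/def2-TZVP less 2.1 kcal/mol, give or take 0.3 kcal/mol, as far as that span reaches from the median; that margin is on the change of level alone. Worked on this step, -8.5 kcal/mol less 2.1 kcal/mol makes -10.6 kcal/mol: the value at ωB97M-V/def2-TZVP, to the tenth; if the 2.1 kcal/mol is left out, the gap comes to 2.1 kcal/mol.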